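`C[CH2:9][N+:2]([C@@]1(N)C[CH-:7]1)=[CH2:8]`

Two bonds carry this rearrangement: C7-C9 forms and C9-N2 breaks. The starting material is `C[CH2:9][N+:2]([C@@]1(N)C[CH-:7]1)=[CH2:8]`. Its nitrogen N2 bears a formal positive charge, is drawn with a double bond to the methylene carbon C8, and holds two further groups: an ethyl group through C9 and a cyclopropane ring. In that three-membered ring the carbon attached to N2 also carries an amino group, and its ring neighbour C7 bears the formal negative charge. The product is `C[CH2:9][CH:7]1CC1(N)[N:2]=[CH2:8]`. There the ethyl group sits on C7, the ring is still three-membered, and both formal charges are gone. N2 keeps its drawn double bond to C8 and its bond to the ring. So the ethyl carbon C9 travels from nitrogen to the carbanion carbon two atoms away.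

For someone planning to use such a zwitterionic species, the open questions are plain. How high is the hill for the ethyl shift? Where along the way does the top lie? How far apart do the atoms stand at the points in between, and does the path have one stage or several?

Two conventions are needed for what comes next. For the bonds, charges are IAO charges and bond orders are Wiberg bond orders in the IAO basis. For the energies, energies are given in electronic energy at B3LYP-D3(BJ)/def2-SVP in the gas phase, unless something else is named, and a barrier is counted from the minimum at the reactant end of the path.

Start with the shape of the route, where the path has a single stage. The thing to watch on the way up is C9, caught between the nitrogen it is attached to and the ring carbon it is heading for. On the climb, at 27% of the stretch of the path in which the bonds change the electronic energy at B3LYP-D3(BJ)/def2-SVP in the gas phase is 32.9 kcal/mol above the minimum at the reactant end of the path, with C7-C9 at 2.48 Å (bond order 0.24), C9-N2 at 1.90 Å (0.62).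

Where is the top? In the calculation the transition state lies at 37% of the stretch of the path in which the bonds change, and judged by how far the bond changes have come, the transition state is central. The two bonds each have their own marker on the same scale: C9-N2 is half changed at 36% of the stretch of the path in which the bonds change, and C7-C9 is half changed at 46% of that stretch.

How high is the top? The path's own answer is a 34.9 kcal/mol barrier in electronic energy above the minimum at the reactant end of the path at B3LYP-D3(BJ)/def2-SVP in the gas phase. A single-point check on the same geometries returns a 36.3 kcal/mol barrier in electronic energy above the minimum at the reactant end of the path at ωB97M-V/def2-TZVP//B3LYP-D3(BJ)/def2-SVP in the gas phase.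

What is left to look at is the far side of the hill, where the ethyl carbon settles onto the ring and the nitrogen is left with only C8 and the ring carbon as drawn partners. How close has C9 come to C7 there, how distant is N2, and where does the energy stand against the starting zwitterion? Near the product end, at 97% of the stretch of the path in which the bonds change the electronic energy at B3LYP-D3(BJ)/def2-SVP in the gas phase is 22.8 kcal/mol below the minimum at the reactant end of the path, with C7-C9 at 1.87 Å (bond order 0.92), C9-N2 at 2.43 Å (0.04).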